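Groups first, as drawn: `C[C:2]([CH3:3])=[C:7](C)[N-:5][N+:10]#[C:4]c1ccc(Br)cc1>>C[C:2](=[CH2:3])/[C:7](C)=[N:5]\[N:10]=[CH:4]\c1ccc(Br)cc1`. C4, the nitrile carbon, carries a para-bromophenyl ring and is triple-bonded to N10. C3 is a methyl carbon on C2, and C2 bears a second methyl group beside it. The step drawn here, read from left to right, is a [1,6] shift of hydrogen from a methyl group, cis to the dipole on the far carbon of the vinyl group, to the nitrile carbon of an N-vinyl nitrile imine, giving an azine. This shift is one of two rival steps of this nitrile imine, and this calculation does not show it to beat the other, ring closure to a 4H-pyrazole.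

Now the chain in the reactant, atom by atom. C2 is double-bonded to C7, C7 carries a methyl group of its own and is singly bonded to N5, and N5 is singly bonded to N10. The formal charges sit on the two nitrogens: minus on N5, plus on N10. C3, C2, C7, N5, N10 and C4 make a chain of six heavy atoms, and the two atoms that trade H3 are its two ends. H3 is one of the three hydrogens on C3, while C4 bears no hydrogen in the reactant and has N10 and the ring as its neighbours. The H3-C3 bond breaks and the H3-C4 bond forms. In the same step C3-C2 rises to a double bond, C2-C7 drops to a single bond, C7-N5 rises to a double bond, and N10-C4 drops to a double bond. In the product `[CH2:3]=[C:2](C)/[C:7](C)=[N:5]\[N:10]=[CH:4]\c1ccc(Br)cc1`, C3 is a methylene end with two hydrogens, C4 bears the former H3 beside the ring, and both nitrogens are free of formal charge.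

The geometries come from B3LYP-D3(BJ)/def2-SVP; the barriers, electronic energies in the gas phase, count from the reactant at its lowest located minimum. From M06-2X/def2-TZVP to ωB97M-V/def2-TZVP this step's barrier goes from 26.5 kcal/mol to 22.8 kcal/mol: by -3.7 kcal/mol. Computed alike, 99 steps of its class show a median move of -1.9 kcal/mol; the middle eight tenths reach from -3.8 kcal/mol to -1.4 kcal/mol: this step lies inside that span. For a next step of this class computed alike, add the class's median to its barrier at M06-2X/def2-TZVP and allow 1.9 kcal/mol either way for the barrier at ωB97M-V/def2-TZVP: among the steps counted the allowance covered eight of ten or more. The bare distance between this step's two barriers is 3.7 kcal/mol; the sum comes to 24.6 kcal/mol with the median, 1.8 kcal/mol away: within the allowance. The 99 steps counted include this step.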